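The forecaster in this case had the structures and the bonds that change, and it had no energy, no length and no bond order from the calculation. The drawn reaction is `F[C:3]([CH:1]=[CH2:6])=[CH2:8].COC(=O)[C:9](SC)=[CH2:4]>>COC(=O)[C@:9]1(SC)[CH2:8][C:3](F)=[CH:1][CH2:6][CH2:4]1`. The step drawn here, read from left to right, is a Diels-Alder reaction. Partner A is `[CH2:6]=[CH:1][C:3](=[CH2:8])F`, which bears C1, C3, C6 and C8, and partner B is `[CH2:4]=[C:9](SC)C(=O)OC`, which bears C4 and C9. In partner A, fluorine stands on C3, which is bonded to C1 and C8, and C6 and C8 are the two methylene ends. In partner B, C4 is a methylene end, while C9 carries an ester group and a thiomethyl group. As drawn, C6-C4 and C8-C9 form and a six-membered ring closes. C1-C3 rises to a double bond, while C6-C1, C3-C8 and C4-C9 each drop to a single bond.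

From these structures the forecaster reasoned that both partners were only weakly activated. It expected the unsubstituted methylene end C4 to approach C6 closely. C6-C4 should therefore be the more developed bond at the saddle point. The forecaster judged that the two substituents on C9 would impede its approach to C8. C8-C9 should lag and remain noticeably longer. The barrier from the separated molecules was expected to reflect the weak activation and the added burden of the thiomethyl group at C8-C9. It should also carry the entropic penalty of bringing two molecules together. The forecaster concluded that long forming bonds and little rehybridisation of C9 would place the transition state early on the path.

The geometry comes next. The exo transition state joins the reacting atoms in a ring of six atoms. The optimised saddle point has a C6-C4 distance of 1.96 Å at the transition state. The forecast of 2.15 Å for C6-C4 proved 0.19 Å too long. The other forming bond shows a C8-C9 distance of 2.96 Å. The forecast of 2.55 Å for C8-C9 proved 0.41 Å too short. The finished ring has a C6-C4 distance of 1.53 Å at the product end of the path and a C8-C9 distance of 1.54 Å.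

How far have the bonds come at the saddle point? Charges are IAO charges and bond orders are Wiberg bond orders in the IAO basis, at B3LYP-D3(BJ)/def2-SVP. The two forming bonds appear as C6-C4 with a bond order of 0.52 at the transition state and C8-C9 with a bond order of 0.12. Among the bonds drawn double in the reactants, the calculation has C6-C1 with a bond order of 1.41, C3-C8 with a bond order of 1.61 and C4-C9 with a bond order of 1.39. The bond between the two inner carbons of partner A appears as C1-C3 with a bond order of 1.26. For the two forming bonds, C6-C4 has covered 51% of the way to its product bond order, and C8-C9 has covered 12% of the way to its product bond order. On average the two forming bonds stand at 31% of their change in bond order. The blind forecast that the transition state would be early holds: this is an early transition state.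

The motion across the saddle point can be read from the vibration, which is a single imaginary frequency of 468i cm-1. C6-C4 makes up 96% of the stretching of the two forming bonds in the imaginary mode. The path runs in two stages through a single transition state, with no minimum between them. The computed path carries a synchronicity of 0.38 at the transition state. Between the two molecules, the calculation assigns a net charge of -0.01 e on partner A at the transition state and a net charge of 0.01 e on partner B at the transition state. The frontier orbitals of the separated partners stand apart by a gap of 5.1 eV from the HOMO of partner A to the LUMO of partner B at B3LYP-D3(BJ)/def2-SVP and a gap of 4.9 eV from the HOMO of partner B to the LUMO of partner A at B3LYP-D3(BJ)/def2-SVP.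

The energies close the account. Energies are given in free energy (low modes after Grimme, 1 atm) at M06-2X/def2-TZVP//B3LYP-D3(BJ)/def2-SVP in the gas phase and a barrier is counted from the separated molecules, unless something else is named. For the step as a whole, the calculation finds a reaction energy of -26.3 kcal/mol in free energy (low modes after Grimme, 1 atm) between the separate, relaxed molecules of the two sides at M06-2X/def2-TZVP//B3LYP-D3(BJ)/def2-SVP in the gas phase. Split by partner, the 15.3 kcal/mol of electronic energy to distort partner A, the 12.3 kcal/mol of electronic energy to distort partner B and the electronic interaction energy of -20.2 kcal/mol between them add up to the barrier of 7.4 kcal/mol in electronic energy above the separated molecules at B3LYP-D3(BJ)/def2-SVP in the gas phase. As a free energy, the climb comes out as a barrier that comes to 29.8 kcal/mol in free energy (low modes after Grimme, 1 atm) above the separated molecules at M06-2X/def2-TZVP//B3LYP-D3(BJ)/def2-SVP in the gas phase. The blind forecast of 29.5 kcal/mol for the barrier in free energy (low modes after Grimme, 1 atm) above the separated molecules at M06-2X/def2-TZVP//B3LYP-D3(BJ)/def2-SVP in the gas phase proved 0.3 kcal/mol too low, which counts as a hit.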